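`[OH+]=C([C:1](F)=[CH2:9])/[CH:4]=[CH:7]/C(F)(F)F`

Which bonds change when this open-chain fluorinated cation closes to a ring, and how high is the barrier of that step?

The bonds to watch are C9-C7, C9-C1 and C4-C7, in the reaction as drawn: `[OH+]=C([C:1](F)=[CH2:9])/[CH:4]=[CH:7]/C(F)(F)F>>OC1=[CH:4][C@@H:7](C(F)(F)F)[CH2:9][C+:1]1F`. The step drawn here, read from left to right, is a Nazarov cyclisation.

Start with the molecule on the left. It is a protonated ketone: the oxygen carries a hydrogen and the formal positive charge, and it is double-bonded to a central carbon that has no label. That central carbon holds two arms. On one side stands C1, which bears a fluorine atom and is double-bonded to C9, a methylene end with two hydrogens. On the other side stands C4, which bears one hydrogen and is double-bonded to C7, and C7 bears one hydrogen and the trifluoromethyl group. Read along the chain, C9, C1, the central carbon, C4 and C7 make a row of five carbons, with the fluorine on the second and the trifluoromethyl group on the fifth.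

Now the changes. One bond forms: C9-C7, between the two outer carbons of that row. No bond breaks. C9-C1 drops to a single bond, and so does C4-C7.

The product is a cation with a five-membered carbon ring, closed by the new bond. In it C7 is a ring carbon with its hydrogen and trifluoromethyl group, written with one defined configuration; C9 is a ring methylene; C1 keeps its fluorine and now bears the formal positive charge; and C4 is double-bonded to the central carbon, which now carries a hydroxyl group.

Counted from the reactant at its lowest located minimum: electronic energies, gas phase, geometries from B3LYP-D3(BJ)/def2-SVP throughout. Between M06-2X/def2-TZVP and ωB97M-V/def2-TZVP this step's barrier moves by -0.9 kcal/mol: from 22.4 kcal/mol to 21.5 kcal/mol. The 73 steps of its class computed alike show -0.7 kcal/mol in the median for that change, eight of ten between -1.6 kcal/mol and -0.3 kcal/mol: this step lies inside that span. A next step of this class computed alike: its barrier at M06-2X/def2-TZVP plus the class's median, give or take 0.9 kcal/mol, is what to expect at ωB97M-V/def2-TZVP: it held in eight of ten or more of these steps. This step's own sum, 21.7 kcal/mol, misses its barrier at ωB97M-V/def2-TZVP by 0.2 kcal/mol: within the allowance; taken as it is, the barrier at M06-2X/def2-TZVP misses that at ωB97M-V/def2-TZVP by 0.9 kcal/mol; this step is one of the 73 steps counted.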